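Question: for the one-step fragmentation `N[CH2:3][CH2:1][CH:5]=[O:9]>>[O+:9]#[C-:5].N[CH:3]=[CH2:1].[H][H]`, what would a reader of the bare structures forecast for the barrier, for the stretched bonds and for the position of the transition state, and what does the calculation give?

The forecaster thought at once of a thermal fragmentation that hands out three molecules in a single cyclic event. The structures allow that reading. The reactant `N[CH2:3][CH2:1][CH:5]=[O:9]` carries an aldehyde group at C5, a methylene group at C1 and an amino group on C3. The products are `[C-:5]#[O+:9]`, `[CH2:1]=[CH:3]N` and `[H][H]`. Three bonds break: C5-H5 breaks, C3-H3 breaks and C1-C5 breaks. One new bond, H5-H3, forms and closes a ring of five reacting atoms: H3, C3, C1, C5 and H5.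

The forecaster reasoned that two hydrogen atoms would have to come within bonding distance while both of their bonds to carbon were already stretched. It reasoned that such a demand should make the climb very costly. The forecaster argued that the amino group on C3 could stabilise positive character growing there, and it thought that this would trim the cost without changing its order of magnitude. The forecaster judged the fragmentation to be strongly endothermic, and it concluded that the transition state should therefore be late. From that position it expected C1-C5 to be largely dissociated at the saddle point. It expected C3-H3 to be markedly stretched there as well.

Now the calculation, geometry to begin with. The starting minimum has C1-C5 measuring 1.51 Å at the reactant end of the path and C3-H3 measuring 1.11 Å. The calculation finds a saddle point with lengths of 0.90 Å for H5-H3 and 1.59 Å for C5-H5 and 1.74 Å for C3-H3 and 1.88 Å for C1-C5 at the transition state. It carries a single imaginary frequency of 914i cm-1. Within that mode, of the stretching of the four forming and breaking bonds in the imaginary mode, C3-H3 makes up 51%, and of the stretching of the four forming and breaking bonds in the imaginary mode, C1-C5 makes up 5%.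

How far has each bond gone? A convention is needed here: by bond order is meant the Wiberg bond order in the IAO basis, by charge the IAO charge, at B3LYP-D3(BJ)/def2-SVP. According to the calculation, C3-H3 stands at 72% of its change in bond order at the transition state, whereas C1-C5 stands at 43% of its change in bond order. The two bond orders can be set side by side: the bond order of C3-H3 at the transition state, 0.27, is smaller than that of C1-C5, 0.57. For the other two bonds, C5-H5 stands at 64% of its change in bond order at the transition state and H5-H3 stands at 59% of its change in bond order. Over the set, the calculation gives that the four forming and breaking bonds have made 60% of their change in bond order on average. The saddle point also has a synchronicity of 0.91 at the transition state, and along the path the bonds change in one stage. The hydrogen that leaves C3 goes from a charge of 0.10 e on H3 at the reactant end of the path to a charge of -0.06 e on H3 at the transition state, while C3 itself goes from a charge of -0.12 e on C3 at the reactant end of the path to a charge of -0.02 e on C3 at the transition state.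

How high is the climb? The convention for the energies: barriers are counted from the minimum at the reactant end of the path; unless something else is named they are given in electronic energy, in the gas phase, at M06-2X/def2-TZVP//B3LYP-D3(BJ)/def2-SVP. The calculation gives that on this one geometry the barrier in electronic energy above the minimum at the reactant end of the path in the gas phase comes to 67.6 kcal/mol at B3LYP-D3(BJ)/def2-SVP, 74.0 kcal/mol at ωB97M-V/def2-TZVP and 73.7 kcal/mol at M06-2X/def2-TZVP. The fragmentation itself comes with a reaction energy of 28.5 kcal/mol in electronic energy between the minima at the two ends of the path at M06-2X/def2-TZVP//B3LYP-D3(BJ)/def2-SVP in the gas phase.

The verdicts follow, item by item. On the height of the climb, the blind forecast of 78.0 kcal/mol for the barrier in electronic energy above the minimum at the reactant end of the path at M06-2X/def2-TZVP//B3LYP-D3(BJ)/def2-SVP in the gas phase came out 4.3 kcal/mol too high. On where the saddle point lies along the path, the blind forecast that the transition state would be late does not hold: the saddle point is central. On the bond from C3 to its departing hydrogen, the blind forecast of 1.45 Å for C3-H3 at the transition state came out 0.29 Å too short. On the carbon-carbon bond that releases C5, the forecast of 2.15 Å for C1-C5 came out 0.27 Å too long.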